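`C[C@:9](C(F)(F)F)([CH2:5][CH:7]=[CH2:3])[CH:1]=[CH2:2]`

A: Begin with the ring of reacting atoms at the saddle point: six carbons, C9, C1, C2, C3, C7 and C5, in a chair. The reactant is `C[C@:9](C(F)(F)F)([CH2:5][CH:7]=[CH2:3])[CH:1]=[CH2:2]`.
B: Read it out for me. What is bonded to what at the start?
A: C9 is the quaternary carbon. It bears a methyl group, the trifluoromethyl group, the vinyl arm made of C1 and C2, and the allyl arm that runs through C5 and C7 to C3. The two terminal methylene carbons, C2 and C3, are unbonded in the reactant.
B: And the product?
A: `C/[C:9](C(F)(F)F)=[CH:1]/[CH2:2][CH2:3][CH:7]=[CH2:5]`. One bond, C3-C2, forms. One bond, C5-C9, breaks. C9-C1 rises to a double bond, and C7-C5 rises to a double bond. C1-C2 drops to a single bond, and C3-C7 drops to a single bond.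
B: So the trifluoromethyl group ends on an alkene carbon. Where were the geometries found?
A: The saddle point and the minima on both sides were optimised at B3LYP-D3(BJ)/def2-SVP, and each other level is a single point on those structures.
B: Then my questions. How high is the barrier at the geometry's own level? What do the other two levels give for the same saddle point? By how much does each differ from the first?
A: The convention comes before any number: energies are given in electronic energy at B3LYP-D3(BJ)/def2-SVP in the gas phase, unless something else is named, and a barrier is counted from the reactant at its lowest located minimum.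
B: Agreed. Now the barriers.
A: For this chair saddle point, with the saddle point and the minima on both sides kept as optimised at B3LYP-D3(BJ)/def2-SVP, the barrier in electronic energy above the reactant at its lowest located minimum in the gas phase comes to 31.8 kcal/mol at B3LYP-D3(BJ)/def2-SVP, 33.3 kcal/mol at B3LYP/6-31G(d) and 38.6 kcal/mol at ωB97X-D/def2-SVP.
B: And the reaction energies, level by level?
A: The geometry's own level yields a -0.1 kcal/mol reaction energy in electronic energy between the separate, relaxed molecules of the two sides at B3LYP-D3(BJ)/def2-SVP in the gas phase. The next single point has a -2.6 kcal/mol reaction energy in electronic energy between the separate, relaxed molecules of the two sides at B3LYP/6-31G(d)//B3LYP-D3(BJ)/def2-SVP in the gas phase. The third comes out as a 0.4 kcal/mol reaction energy in electronic energy between the separate, relaxed molecules of the two sides at ωB97X-D/def2-SVP//B3LYP-D3(BJ)/def2-SVP in the gas phase.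
B: Then the shifts in the barrier, in the same order.
A: For the one, going from B3LYP-D3(BJ)/def2-SVP to B3LYP/6-31G(d)//B3LYP-D3(BJ)/def2-SVP, in electronic energy in the gas phase, raises the barrier, counted from the reactant at its lowest located minimum, by 1.5 kcal/mol.
B: And the other?
A: There, going from B3LYP-D3(BJ)/def2-SVP to ωB97X-D/def2-SVP//B3LYP-D3(BJ)/def2-SVP, in electronic energy in the gas phase, raises the barrier, counted from the reactant at its lowest located minimum, by 6.9 kcal/mol.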